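Which bonds have to be made and broken in `O=C(C(F)(F)F)[C:3](/[CH:1]=[CH:9]\[CH:10]=[CH2:5])=[C:7]=[O:2]>>O=C(C(F)(F)F)[C:3]1=[CH:1][CH:9]=[CH:10][CH2:5][C:7]1=[O:2]`? C7-C5 is the one bond to be made, and no bond has to be broken outright; the other drawn changes are changes of bond order. As drawn, from left to right, this step is a six-electron ring closure of a dienylketene to a cyclohexa-2,4-dienone. The reactant is an open carbon chain running C5, C10, C9, C1, C3, C7, and O2 caps it as a ketene unit: C3 is doubly bonded to C7, and C7 is doubly bonded to O2. C3 also carries the trifluoroacetyl group and is singly bonded to C1. C3 and C10 stand cis across the C1-C9 double bond. C5 is a methylene end, doubly bonded to C10, while C1, C9 and C10 each bear one hydrogen. C7 bears no hydrogen and no substituent, and C7 is the atom that receives C5. As C7-C5 forms, C7-C3, C1-C9 and C10-C5 each drop to a single bond, whereas C3-C1 and C9-C10 each rise to a double bond. What is new in the product is a six-membered carbocycle, in which C5 is a methylene carbon bonded to C7, and C7 is a ring carbonyl carbon bearing O2 beside C3, which carries the trifluoroacetyl group. Measured from the reactant at its lowest located minimum, the two barriers share one level, B3LYP-D3(BJ)/def2-SVP, which also gave geometries and harmonic frequencies; the gas counts as ideal, 1 atm, 298.15 K; in this class one molecule passes through the saddle point. To reach a free energy of activation the electronic barrier is corrected for zero-point energy, for thermal enthalpy and, through minus the temperature times its change, for entropy. In free energy the barrier of this step reads 13.1 kcal/mol, in electronic energy 10.3 kcal/mol: they differ by the correction, +2.8 kcal/mol. Over 122 counted steps of the class: a median correction of +1.3 kcal/mol, +0.5 kcal/mol to +2.1 kcal/mol for four in five; this step's correction lies over that range. On a further step of the class add 1.3 kcal/mol to the electronic barrier and keep a margin of 0.8 kcal/mol: that held in at least four of five counted steps. 10.3 kcal/mol plus 1.3 kcal/mol makes 11.6 kcal/mol; computed: 13.1 kcal/mol; the gap, 1.5 kcal/mol, lies outside the margin.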